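`COc1cccc[c:8]1-[c:1]1[n:3][o:2][c:5](=O)[o:4]1>>COc1cccc[c:8]1[N:3]=[C:1]=[O:4].O=[C:5]=[O:2]`

`O=[c:5]1[o:2][n:3][c:1](-[c:8]2ccccn2)[o:4]1>>O=[C:5]=[O:2].c1cc[c:8]([N:3]=[C:1]=[O:4])nc1`

The two reactions drawn here belong to one class: read from left to right, each is a loss of carbon dioxide from a dioxazolone to an isocyanate (the Lossen type).

One change separates the two structures: the group on C1. The 2-methoxyphenyl member carries a benzene ring with a methoxy group there, and the 2-pyridyl member carries a pyridine ring. Both groups are bound to C1 through the ring carbon C8. The ring atom next to C8 is where they differ: a carbon bearing the methoxy oxygen in the 2-methoxyphenyl member, the ring nitrogen in the 2-pyridyl member. Each reactant is a five-membered heterocycle. Its ring runs C1, N3, O2, C5, O4 and back to C1, with C1 double-bonded to N3 and a carbonyl oxygen on C5. In both reactions one bond forms and three break: C8-N3 forms, while C8-C1, N3-O2 and C5-O4 break. C1-O4 rises to a double bond, and so does O2-C5. C8 gains one bond and loses one, so the group sits right on a reacting atom, and the position that differs is next to it. The products are an isocyanate, with the chain N3, C1, O4 on C8, and carbon dioxide, built from C5, O2 and the carbonyl oxygen.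

Which barrier is the lower is said only for gaps over 1.0 kcal/mol; the numbers compared are barriers at B3LYP-D3(BJ)/def2-SVP in the gas phase; a barrier means, for both members, the height above the reactant at its lowest located minimum; no structure is optimised anew for the other kind of energy: geometries and harmonic frequencies are those of B3LYP-D3(BJ)/def2-SVP; a free energy here means 298.15 K and an ideal gas at 1 atm for every molecule.

The barriers in electronic energy are 39.2 kcal/mol for the 2-methoxyphenyl member and 41.5 kcal/mol for the 2-pyridyl member, a gap of 2.3 kcal/mol with the 2-methoxyphenyl member as the lower.

In free energy the barrier is 35.1 kcal/mol for the 2-methoxyphenyl member and 37.2 kcal/mol for the 2-pyridyl member: the two lie 2.1 kcal/mol apart, and the 2-methoxyphenyl member has the lower barrier.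

Going from electronic energy to free energy, the barrier of the 2-methoxyphenyl member moves by -4.1 kcal/mol, that of the 2-pyridyl member by -4.3 kcal/mol: the gap (the 2-pyridyl member's barrier less the 2-methoxyphenyl member's) goes from +2.3 kcal/mol to +2.1 kcal/mol and so moves by 0.2 kcal/mol.

Over 269 counted pairs, made of 190 reactions of this class, a gap moves by 0.2 kcal/mol in the median where a barrier moves by 4.3 kcal/mol (sizes alone), and by 0.5 kcal/mol or less in eight pairs of ten; 63 of the pairs have a gap that is called in electronic energy: in free energy the order is kept in 36 of these, turned round in none and too close to call in 27; this pair is one of those counted.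

For a further pair of this class, carry the gap over from electronic energy to free energy unchanged and allow 0.5 kcal/mol, which covers eight cases of ten; against a gap's 0.2 kcal/mol, a barrier's own median move is 4.3 kcal/mol: twice as much or more; how true the harmonic treatment is lies outside these numbers.

Worked on this pair: a move of 0.2 kcal/mol, within the allowance of 0.5 kcal/mol; the order of the two holds, with the 2-methoxyphenyl member the lower in electronic energy as in free energy.

How often such an estimate holds was counted on some computed cases of the class; for further cases it may hold less often.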